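Bonds to make in `CC(=O)O[C:8]([CH:2]=[CH2:3])=[CH2:5].O=C[C:7](F)=[CH2:1]>>CC(=O)O[C:8]1=[CH:2][CH2:3][C@:7](F)(C=O)[CH2:1][CH2:5]1`: C3-C7 and C5-C1, both between carbons. No bond is drawn as breaking outright. C3-C2 drops to a single bond, C8-C5 drops to a single bond, C7-C1 drops to a single bond, and C2-C8 rises to a double bond. So C8, C2, C3, C7, C1 and C5 end up in a six-membered ring, with the acetoxy group on C8 and both the fluorine and the formyl group on C7.

As drawn, from left to right, this step is a Diels-Alder reaction.

The geometries come from B3LYP-D3(BJ)/def2-SVP in the gas phase: the saddle point and the minima on both sides were optimised there, and each other level is a single point on those geometries. The saddle point is endo, with formyl as the reference group, and s-cis, and its reacting atoms form a ring of six atoms.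

Open questions for later me: how high is the barrier at the geometry's own level? What does each other level give for this same saddle point? Where does the reaction energy land? How far from the geometry's own number does each barrier stand, and in which direction?

Unless the sentence names something else, read every energy as electronic energy at B3LYP-D3(BJ)/def2-SVP in the gas phase and every barrier as measured from the separated molecules. For this saddle point the calculation gives a barrier of 7.8 kcal/mol at B3LYP-D3(BJ)/def2-SVP in the gas phase, in electronic energy, above the separated molecules.

Now the other levels, one by one, on these same structures. The first single point keeps the basis set of the geometry and leaves out the dispersion term; it comes to a barrier of 16.9 kcal/mol at B3LYP/def2-SVP//B3LYP-D3(BJ)/def2-SVP in the gas phase, in electronic energy, above the separated molecules. Keeping the dispersion term and changing the basis set, the saddle point comes out with a barrier of 12.0 kcal/mol at B3LYP-D3(BJ)/def2-TZVP//B3LYP-D3(BJ)/def2-SVP in the gas phase, in electronic energy, above the separated molecules. A second functional on that basis set, with its dispersion term, gives a barrier of 9.4 kcal/mol at PBE0-D3(BJ)/def2-TZVP//B3LYP-D3(BJ)/def2-SVP in the gas phase, in electronic energy, above the separated molecules. Two levels remain, each with its own functional and basis set. Next comes a barrier of 14.6 kcal/mol at ωB97X-D/6-311+G(d,p)//B3LYP-D3(BJ)/def2-SVP in the gas phase, in electronic energy, above the separated molecules. The last of them brings a barrier of 11.2 kcal/mol at M06-2X/6-31G(d)//B3LYP-D3(BJ)/def2-SVP in the gas phase, in electronic energy, above the separated molecules.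

Now the other end of the path, in the same order of levels. For this ring closure the calculation has a -48.0 kcal/mol reaction energy at B3LYP-D3(BJ)/def2-SVP in the gas phase, in electronic energy, between the separate, relaxed molecules of the two sides. The first single point has a -41.3 kcal/mol reaction energy at B3LYP/def2-SVP//B3LYP-D3(BJ)/def2-SVP in the gas phase, in electronic energy, between the separate, relaxed molecules of the two sides. With the changed basis set comes a -41.4 kcal/mol reaction energy at B3LYP-D3(BJ)/def2-TZVP//B3LYP-D3(BJ)/def2-SVP in the gas phase, in electronic energy, between the separate, relaxed molecules of the two sides. The second functional has a -52.6 kcal/mol reaction energy at PBE0-D3(BJ)/def2-TZVP//B3LYP-D3(BJ)/def2-SVP in the gas phase, in electronic energy, between the separate, relaxed molecules of the two sides. The two remaining levels have a -51.1 kcal/mol reaction energy at ωB97X-D/6-311+G(d,p)//B3LYP-D3(BJ)/def2-SVP in the gas phase, in electronic energy, between the separate, relaxed molecules of the two sides and a -53.9 kcal/mol reaction energy at M06-2X/6-31G(d)//B3LYP-D3(BJ)/def2-SVP in the gas phase, in electronic energy, between the separate, relaxed molecules of the two sides.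

Only now the shifts of the barrier against the geometry's own level, same order again. As for the dispersion term, at B3LYP-D3(BJ)/def2-SVP, in electronic energy, the D3(BJ) dispersion term lowers the barrier, counted from the separated molecules, by 9.1 kcal/mol. For the single point with the changed basis set, with B3LYP-D3(BJ)/def2-SVP as the reference, B3LYP-D3(BJ)/def2-TZVP//B3LYP-D3(BJ)/def2-SVP gives a barrier, counted from the separated molecules, that is 4.2 kcal/mol higher, in electronic energy in the gas phase. For the second functional, with B3LYP-D3(BJ)/def2-SVP as the reference, PBE0-D3(BJ)/def2-TZVP//B3LYP-D3(BJ)/def2-SVP gives a barrier, counted from the separated molecules, that is 1.6 kcal/mol higher, in electronic energy in the gas phase. Of the remaining two, the first entry: with B3LYP-D3(BJ)/def2-SVP as the reference, ωB97X-D/6-311+G(d,p)//B3LYP-D3(BJ)/def2-SVP gives a barrier, counted from the separated molecules, that is 6.8 kcal/mol higher, in electronic energy in the gas phase. And for the last one, with B3LYP-D3(BJ)/def2-SVP as the reference, M06-2X/6-31G(d)//B3LYP-D3(BJ)/def2-SVP gives a barrier, counted from the separated molecules, that is 3.4 kcal/mol higher, in electronic energy in the gas phase.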